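The question is how the bonds change in the step `FC(F)[c:3]1nc[cH:4][n:6][n:7]1.O=[N+]([O-])c1cccc([C:5]#[CH:2])c1>>O=[N+]([O-])c1cccc(-[c:5]2[c:3](C(F)F)nc[cH:4][cH:2]2)c1.[N:6]#[N:7]` and what that step costs in energy. At the saddle point, which of the bonds being made and broken has come furthest, and how high does that point lie?

As drawn, from left to right, this step is a Diels-Alder reaction of a triazine or pyridazine with an alkyne in which dinitrogen leaves in the same kinetic step. From the saddle point the path followed at this level leads down to the aromatic ring and dinitrogen and passes the bicyclic adduct's geometry without stopping at a minimum.

Partner A is `FC(F)[c:3]1nc[cH:4][n:6][n:7]1`, which bears C3, C4, N6 and N7, and partner B is `[CH:2]#[C:5]c1cccc([N+](=O)[O-])c1`, which bears C2 and C5. The ring of partner A is six-membered and holds three nitrogen atoms. In that ring, C3 carries the difluoromethyl group and is bonded to N7, C4 carries a hydrogen and is bonded to N6, and N6 and N7 are joined to each other. In partner B, C5 and C2 are the two ends of the triple bond; C5 carries the nitrophenyl group and C2 carries a hydrogen. From the drawing, C3-C5 forms, C4-C2 forms, C3-N7 breaks and N6-C4 breaks, and N6 and N7 leave as dinitrogen. C3-C5 joins the carbon bearing the difluoromethyl group to the carbon bearing the nitrophenyl group. C4-C2 joins two carbons that each carry a hydrogen. Do these two new bonds grow at one pace? And how do the two ring bonds respond while the new ones form?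

The optimised saddle point has 2.50 Å for C3-C5 and 1.97 Å for C4-C2 and 1.37 Å for C3-N7 and 1.39 Å for N6-C4 at the transition state. Next, how far has each bond travelled? Bond orders are Wiberg bond orders in the IAO basis and charges are IAO charges, at B3LYP-D3(BJ)/def2-SVP. The two new bonds appear as C3-C5 with a bond order of 0.22 at the transition state and C4-C2 with a bond order of 0.45. In terms of progress, C3-C5 has covered 16% of the way to its product bond order, and C4-C2 has covered 31% of the way to its product bond order. For the two ring bonds, C3-N7 has covered 13% of the way to its product bond order, and N6-C4 has covered 20% of the way to its product bond order. As for the sequence, along the path C4-C2 changes before N6-C4, and along the path N6-C4 and C3-N7 change together. Where does this place the saddle point? The four forming and breaking bonds have made 20% of their change in bond order on average at the transition state, and the saddle point is early. The path runs in two stages through a single transition state, with no minimum between them.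

Which partner gives electrons on the way up? In the calculation, partner B has given up 0.09 e of charge at the transition state, and partner A has taken up 0.09 e of charge at the transition state.

How high is the saddle point, then? Here the level is ωB97M-V/def2-TZVP//B3LYP-D3(BJ)/def2-SVP in the gas phase, energies are told in electronic energy and a barrier is measured from the complex of the two partners, save where something else is named. The calculation gives a barrier of 30.6 kcal/mol at ωB97M-V/def2-TZVP//B3LYP-D3(BJ)/def2-SVP in the gas phase, in electronic energy, above the complex of the two partners. What does it cost to bend each partner into shape? The electronic distortion energy of partner B at B3LYP-D3(BJ)/def2-SVP in the gas phase, 13.2 kcal/mol, is smaller than that of partner A, 22.2 kcal/mol. Where does the step end? It closes with a -98.4 kcal/mol reaction energy at ωB97M-V/def2-TZVP//B3LYP-D3(BJ)/def2-SVP in the gas phase, in electronic energy, between the minima at the two ends of the path.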